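`C1CC1[N+:6](=[CH2:1])[O-:5].FC(F)(F)OC[C:2]#[CH:3]`

Two bonds have to be made, C1-C2 and O5-C3, and none of the drawn bonds has to break. C1-N6 drops to a single bond, and C2-C3, a triple bond on the left, stands as a double bond on the right. The reaction as drawn is `C1CC1[N+:6](=[CH2:1])[O-:5].FC(F)(F)OC[C:2]#[CH:3]>>FC(F)(F)OC[C:2]1=[CH:3][O:5][N:6](C2CC2)[CH2:1]1`. The step drawn here, read from left to right, is a 1,3-dipolar cycloaddition of a nitrone to an alkyne.

The nitrone `[CH2:1]=[N+:6]([O-:5])C1CC1` has a double bond between C1, a methylene end, and N6, which also bears a cyclopropyl group and is singly bonded to O5. N6 carries a formal positive charge and O5 a formal negative charge. The alkyne `[CH:3]#[C:2]COC(F)(F)F` ends in C3, which bears one hydrogen, while C2 bears a methylene group that leads through an oxygen atom to a trifluoromethyl group. The new bonds join C1 to C2 and O5 to C3, so a ring closes. The product `FC(F)(F)OC[C:2]1=[CH:3][O:5][N:6](C2CC2)[CH2:1]1` holds a ring of five atoms, running C1, C2, C3, O5, N6 and back to C1. In that ring C2 and C3 are the two doubly bonded carbons, O5 sits between C3 and N6, and C1 sits between N6 and C2. Both formal charges are gone there, the cyclopropyl group stays on N6, and the side chain stays on C2.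

What is open is where the transition state lies on the path and how high it stands. Here the level is B3LYP-D3(BJ)/def2-SVP in the gas phase, energies are told in electronic energy and a barrier is measured from the complex of the two partners, save where something else is named. The charges are IAO charges and the bond orders are of Wiberg's kind, in the IAO basis.

The atoms to look at along the path are the pairs C1, C2 and O5, C3. 25% into the stretch of the path in which the bonds change, the electronic energy at B3LYP-D3(BJ)/def2-SVP in the gas phase stands at 12.5 kcal/mol above the complex of the two partners; C1-C2 is 2.49 Å long (bond order 0.13), O5-C3 is 2.26 Å long (0.16). Where does the transition state lie? The transition state comes at 45% of the stretch of the path in which the bonds change. How high does it stand? The saddle point of the path has a barrier of 15.6 kcal/mol above the complex of the two partners, in electronic energy at B3LYP-D3(BJ)/def2-SVP in the gas phase. Beside it stands a barrier of 17.9 kcal/mol above the complex of the two partners, in electronic energy at ωB97M-V/def2-TZVP//B3LYP-D3(BJ)/def2-SVP in the gas phase. Is this transition state early or late? At the transition state the two forming bonds stand, on average, at 32% of their change in bond order; under 40% counts as early and over 60% as late, so it is early; the per cent of the stretch measures something else, the place on the way. The path has a single stage.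

The same two pairs of atoms, C1 with C2 and O5 with C3, are the ones to look at again at the close of the stretch in which the bonds change. 100% into the stretch of the path in which the bonds change, the electronic energy at B3LYP-D3(BJ)/def2-SVP in the gas phase stands at 28.5 kcal/mol below the complex of the two partners; C1-C2 is 1.57 Å long (bond order 0.95), O5-C3 is 1.42 Å long (1.01). From the point at 100% of that stretch the energy has 12.1 kcal/mol yet to fall to the minimum at the product end of the path. The calculation gives a reaction energy that comes to -40.6 kcal/mol between the minima at the two ends of the path, in electronic energy at B3LYP-D3(BJ)/def2-SVP in the gas phase.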